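Start with the two partners as drawn. The furan `Cl[c:1]1o[cH:4][cH:5][cH:3]1` carries chlorine on C1, right next to the ring oxygen. C4, on the other side of that oxygen, bears a hydrogen, and C3 and C5 sit between them with one hydrogen each, C3 beside C1 and C5 beside C4. The aldehyde `COC(=O)C[CH:7]=[O:2]` has C7 double-bonded to O2, and C7 also holds a methylene group leading to the methyl ester.

Two bonds have to form, one to C7 and one to O2, and the furan offers C1 and C4 to take them. That is the fork. The meta pairing, drawn for its exo form, is `Cl[c:1]1o[cH:4][cH:5][cH:3]1.COC(=O)C[CH:7]=[O:2]>>COC(=O)C[C@@H:7]1[C@@H:4]2O[C@@:1](Cl)([CH:3]=[CH:5]2)[O:2]1`: C4-C7 forms, C1-O2 forms, and the chlorine ends up on a carbon bonded to two oxygens. The ortho pairing, again in its exo form, is `Cl[c:1]1o[cH:4][cH:5][cH:3]1.COC(=O)C[CH:7]=[O:2]>>COC(=O)C[C@H:7]1[C@@:1]2(Cl)O[C@H:4]([CH:5]=[CH:3]2)[O:2]1`: C1-C7 forms and C4-O2 forms, with the chlorine on a carbon bonded to C7 and the ring oxygen. Either way C7-O2 drops to a single bond and C3-C5 rises to a double bond. Each pairing comes as exo and as endo, which makes four paths: exo meta, endo meta, exo ortho and endo ortho. In all four the reacting atoms form a ring of six atoms at the transition state.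

The forecaster reasoned that C7 was the electrophilic end of the aldehyde and that the most nucleophilic furan carbon would attack it. The forecaster judged that C4 would be that carbon because attack through C4 would leave positive charge at C1, where the ring oxygen and the chlorine lone pairs should both stabilize it. The forecaster reasoned that the ortho path would leave a cation at C4 stabilized by the ring oxygen alone. That path should also bring the chlorine into contact with the incoming chain. The forecaster expected that both meta paths would lie below both ortho paths. For exo against endo, the forecaster reasoned that a flexible ester-bearing chain would offer little attraction toward endo and that tucking it under the furan would cost energy. The forecaster expected that exo would lie slightly below endo for each pairing, by a gap smaller than the one between the pairings.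

The level is ωB97M-V/def2-TZVP//B3LYP-D3(BJ)/def2-SVP in the gas phase, the energies are given in electronic energy and a barrier is counted from the separated molecules, unless something else is named. Now the four barriers: the blind forecast that the barriers would rise in the order the exo meta path, the endo meta path, the exo ortho path and the endo ortho path does not hold: in rising order of the barrier in electronic energy above the separated molecules at ωB97M-V/def2-TZVP//B3LYP-D3(BJ)/def2-SVP in the gas phase: the endo ortho path, 21.1 kcal/mol, and the endo meta path, 21.6 kcal/mol, and the exo meta path, 21.6 kcal/mol, about the same; the exo ortho path, 24.3 kcal/mol.

Two pairs need a closer look. The barrier in electronic energy above the separated molecules at ωB97M-V/def2-TZVP//B3LYP-D3(BJ)/def2-SVP in the gas phase of the endo ortho path and that of the exo meta path lie 0.5 kcal/mol apart, which counts as about the same. The endo ortho path and the exo meta path lie too close to name a winner. The barrier in electronic energy above the separated molecules at ωB97M-V/def2-TZVP//B3LYP-D3(BJ)/def2-SVP in the gas phase of the endo meta path and that of the endo ortho path lie 0.5 kcal/mol apart, which counts as about the same. Then the remaining path: the barrier in electronic energy above the separated molecules at ωB97M-V/def2-TZVP//B3LYP-D3(BJ)/def2-SVP in the gas phase of the exo ortho path lies 3.2 kcal/mol above that of the endo ortho path.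

On to the saddle points themselves. The bond orders are of Wiberg's kind, in the IAO basis and the charges are IAO charges, at B3LYP-D3(BJ)/def2-SVP. The transition state is central in all four paths.

How far have the new bonds come? C4-C7 stands at 64% of its change in bond order at the transition state of the exo meta path, and C1-O2 stands at 36% of its change in bond order. C4-C7 is further along than C1-O2 at the transition state of the exo meta path. Its endo partner gives C4-C7 stands at 64% of its change in bond order at the transition state of the endo meta path, and C1-O2 stands at 38% of its change in bond order. At the transition state of the endo meta path, C1-O2 is less advanced than C4-C7.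

Moving to the ortho pairing, C1-C7 stands at 58% of its change in bond order at the transition state of the exo ortho path, and C4-O2 stands at 41% of its change in bond order. For its endo form, C1-C7 stands at 60% of its change in bond order at the transition state of the endo ortho path, and C4-O2 stands at 42% of its change in bond order.

Charges next, set side by side, starting with the two furan ends. The exo meta saddle point carries a charge of 0.27 e on C1 at the transition state of the exo meta path and a charge of 0.03 e on C4. The endo ortho saddle point carries a charge of 0.13 e on C1 at the transition state of the endo ortho path and a charge of 0.19 e on C4. The aldehyde oxygen comes next, with a charge of -0.50 e on O2 at the transition state of the exo meta path beside a charge of -0.47 e on O2 at the transition state of the endo ortho path.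

Last, each path's reaction energy. The exo meta path has a reaction energy of -4.3 kcal/mol in electronic energy between the separate, relaxed molecules of the two sides at ωB97M-V/def2-TZVP//B3LYP-D3(BJ)/def2-SVP in the gas phase on the exo meta path. The endo meta path has a reaction energy of -3.4 kcal/mol in electronic energy between the separate, relaxed molecules of the two sides at ωB97M-V/def2-TZVP//B3LYP-D3(BJ)/def2-SVP in the gas phase on the endo meta path. The exo ortho path has a reaction energy of -3.4 kcal/mol in electronic energy between the separate, relaxed molecules of the two sides at ωB97M-V/def2-TZVP//B3LYP-D3(BJ)/def2-SVP in the gas phase on the exo ortho path. The endo ortho path has a reaction energy of -2.6 kcal/mol in electronic energy between the separate, relaxed molecules of the two sides at ωB97M-V/def2-TZVP//B3LYP-D3(BJ)/def2-SVP in the gas phase on the endo ortho path.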